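A: In `C/[CH:1]=[CH:2]\[CH2:8][O:9]/[CH:7]=[CH:6]/C(F)(F)F` a methyl group sits on C1 and a trifluoromethyl group sits on C6.

B: And what lies between those two carbons?

A: A chain of four atoms: C2, C8, O9 and C7. C1 is double-bonded to C2, C2 is joined to the methylene carbon C8, C8 to the oxygen O9, O9 to C7, and C7 is double-bonded to C6.

B: So the oxygen carries an allyl arm on one side and a vinyl arm on the other, with the two substituted carbons at the ends of the chain.

A: Yes, an allyl vinyl ether. Each end carbon holds one hydrogen and one substituent, and each is an alkene carbon.

B: What is drawn as the product?

A: The product is `C[C@@H:1]([CH:2]=[CH2:8])[C@H:6](C(F)(F)F)[CH:7]=[O:9]`. It has the same atoms, joined differently, so this is a rearrangement of one molecule into one molecule.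

B: Which bonds must change to get there?

A: Read the two sides against each other. C1 and C6 are bonded in the product, so C6-C1 forms. The oxygen has left C8, so O9-C8 breaks.

B: And the double bonds?

A: Each moves one position along the chain. C2-C1 drops to a single bond and C8-C2 rises to a double bond, which gives a terminal vinyl group on C1. C6-C7 drops to a single bond and C7-O9 rises to a double bond, so C7 ends as an aldehyde carbon.

B: What do C1 and C6 look like in the product?

A: Each carries four different groups. C1 has its methyl group, a hydrogen, the vinyl group and C6; C6 has the trifluoromethyl group, a hydrogen, the aldehyde carbon C7 and C1.

B: And the path between the two sides?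

A: At the saddle point the reacting atoms form a ring of six atoms, a chair. Energies are electronic, at B3LYP-D3(BJ)/def2-SVP; the barrier is counted from the minimum at the reactant end of the path; each number in a solvent rests on single points at the gas-phase geometries and is set against the gas phase; 0.5 kcal/mol or less counts as about the same. The calculation arrives at a barrier of 25.7 kcal/mol in the gas phase.

B: In the conductor-like model acetonitrile lowers the barrier by 0.7 kcal/mol and toluene lowers it by 0.3 kcal/mol: the second counts as about the same as in the gas phase. In SMD acetonitrile lowers the barrier by 0.2 kcal/mol and toluene raises it by 0.2 kcal/mol: both count as about the same as in the gas phase. The conductor-like model and SMD lie within 0.5 kcal/mol of each other in the barrier, for each solvent.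

A: Charges are IAO charges. The labelled atoms are C1, C2, C8, O9, C7 and C6, the chain of the drawn reactant: C6-C1 forms, O9-C8 breaks, C7-O9 rises to a double bond, C8-C2 rises to a double bond, C6-C7 drops to a single bond and C2-C1 drops to a single bond. The labelled atoms bear 0.14 e more charge, whatever its sign, at the transition state than at the reactant end of the path. Take 100 steps computed alike whose labelled atoms bear over 0.10 e more charge, signs aside, at the transition state: acetonitrile in the conductor-like model lowers the barrier in 64 of them, leaves it about the same in 21 and raises it in 15; this step is among the 64 with the lower barrier; in SMD acetonitrile leaves this step's barrier about the same.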